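`C1CCC(/[CH:1]=[S+:3]/[O-:6])C1.FC(F)(F)[C:8]#[C:5]C(F)(F)F`

Two bonds to make, C1-C8 and O6-C5, in `C1CCC(/[CH:1]=[S+:3]/[O-:6])C1.FC(F)(F)[C:8]#[C:5]C(F)(F)F>>FC(F)(F)[C:8]1=[C:5](C(F)(F)F)[O:6][S:3][C@H:1]1C1CCCC1`. C1-S3 drops to a single bond. C8-C5, a triple bond on the left, is a double bond on the right. C1 carries the cyclopentyl group, while C8 and C5 each carry a trifluoromethyl group. The drawn product is a five-membered ring running C1, S3, O6, C5, C8. The step drawn here, read from left to right, is a 1,3-dipolar cycloaddition of a sulfine (a thiocarbonyl oxide) to an alkyne.

The saddle point and the minima on both sides were optimised at B3LYP-D3(BJ)/def2-SVP, and every other level here is a single point on those geometries. Open questions for later me: how high is the barrier at each level? What is the reaction energy at each? How far does each barrier sit from the one at the geometry's own level?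

For the record, energies are given in electronic energy at B3LYP-D3(BJ)/def2-SVP in the gas phase, unless something else is named, and a barrier is counted from the separated molecules. Start with the level of the geometries, where the calculation gives a barrier of 2.2 kcal/mol in electronic energy above the separated molecules at B3LYP-D3(BJ)/def2-SVP in the gas phase. The first single point yields a barrier of 12.2 kcal/mol in electronic energy above the separated molecules at B3LYP/6-31G(d)//B3LYP-D3(BJ)/def2-SVP in the gas phase. The second, on the same basis set, comes out at a barrier of 3.0 kcal/mol in electronic energy above the separated molecules at B3LYP-D3(BJ)/6-31G(d)//B3LYP-D3(BJ)/def2-SVP in the gas phase. The third single point returns a barrier of 12.3 kcal/mol in electronic energy above the separated molecules at B3LYP-D3(BJ)/def2-TZVP//B3LYP-D3(BJ)/def2-SVP in the gas phase. A different functional on the geometry's basis set gives a barrier of 6.9 kcal/mol in electronic energy above the separated molecules at ωB97X-D/def2-SVP//B3LYP-D3(BJ)/def2-SVP in the gas phase. Another functional, on the basis set of the third single point, delivers a barrier of 13.0 kcal/mol in electronic energy above the separated molecules at ωB97M-V/def2-TZVP//B3LYP-D3(BJ)/def2-SVP in the gas phase.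

Now the reaction energies, in the same order of levels. The calculation starts from a reaction energy of -74.4 kcal/mol in electronic energy between the separate, relaxed molecules of the two sides at B3LYP-D3(BJ)/def2-SVP in the gas phase. Next comes a reaction energy of -61.3 kcal/mol in electronic energy between the separate, relaxed molecules of the two sides at B3LYP/6-31G(d)//B3LYP-D3(BJ)/def2-SVP in the gas phase. After that I note a reaction energy of -71.9 kcal/mol in electronic energy between the separate, relaxed molecules of the two sides at B3LYP-D3(BJ)/6-31G(d)//B3LYP-D3(BJ)/def2-SVP in the gas phase. The third single point has a reaction energy of -52.1 kcal/mol in electronic energy between the separate, relaxed molecules of the two sides at B3LYP-D3(BJ)/def2-TZVP//B3LYP-D3(BJ)/def2-SVP in the gas phase. Then there is a reaction energy of -79.0 kcal/mol in electronic energy between the separate, relaxed molecules of the two sides at ωB97X-D/def2-SVP//B3LYP-D3(BJ)/def2-SVP in the gas phase. The last entry is a reaction energy of -61.2 kcal/mol in electronic energy between the separate, relaxed molecules of the two sides at ωB97M-V/def2-TZVP//B3LYP-D3(BJ)/def2-SVP in the gas phase.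

Back to the barrier, this time as shifts against the geometry's own level, again in that order. For the first single point, in electronic energy in the gas phase, the change from B3LYP-D3(BJ)/def2-SVP to B3LYP/6-31G(d)//B3LYP-D3(BJ)/def2-SVP raises the barrier, counted from the separated molecules, by 10.0 kcal/mol. For the second, in electronic energy in the gas phase, the change from B3LYP-D3(BJ)/def2-SVP to B3LYP-D3(BJ)/6-31G(d)//B3LYP-D3(BJ)/def2-SVP moves the barrier, counted from the separated molecules, by 0.8 kcal/mol, which counts as about the same. For the third, in electronic energy in the gas phase, the change from B3LYP-D3(BJ)/def2-SVP to B3LYP-D3(BJ)/def2-TZVP//B3LYP-D3(BJ)/def2-SVP raises the barrier, counted from the separated molecules, by 10.1 kcal/mol. Turning to the different functional, in electronic energy in the gas phase, the change from B3LYP-D3(BJ)/def2-SVP to ωB97X-D/def2-SVP//B3LYP-D3(BJ)/def2-SVP raises the barrier, counted from the separated molecules, by 4.7 kcal/mol. And for the remaining one, in electronic energy in the gas phase, the change from B3LYP-D3(BJ)/def2-SVP to ωB97M-V/def2-TZVP//B3LYP-D3(BJ)/def2-SVP raises the barrier, counted from the separated molecules, by 10.8 kcal/mol.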